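In `C1CC[S:7]CC1.CO[CH2:8][Br:9]>>CO[CH2:8][S+:7]1CCCCC1.[Br-:9]` the carbon C8 bears a bromine atom, Br9, two hydrogens and a methoxy oxygen. Its partner `C1CC[S:7]CC1` is a six-membered ring of five carbon atoms and one sulfur atom. Two ring methylene groups stand next to S7. The bond S7-C8 forms, and the bond C8-Br9 breaks. Two neutral molecules stand on the left; a sulfonium cation and a bromide anion stand on the right.

As drawn, from left to right, this step is a bimolecular alkylation of a sulfide by an alkyl halide to a sulfonium salt.

The forecaster reasoned that a primary carbon such as C8 would be open to attack. It thought the methoxy oxygen could donate a lone pair into the orbital left partly vacant on C8 at the transition state. The forecaster argued that this donation should give the carbon some oxocarbenium character. It expected bromide to leave readily as a free anion in the polar medium. The ring sulfur was thought to be a large and polarizable nucleophile. The forecaster concluded that the barrier should lie distinctly below that of a simple alkyl bromide with a sulfide. On the energy of the whole step, the forecaster reasoned that separating charge would cost a great deal without a medium, and that the continuum should largely pay for it. It expected sulfonium ions to be less stable than ammonium ions, so the step should not be strongly downhill. The forecaster concluded that the products should still lie below the reactants in electronic energy.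

How high does the calculation place the saddle point? What follows is electronic energy at ωB97M-V/def2-TZVP on geometries from B3LYP-D3(BJ)/ma-def2-SVP (with p functions on hydrogen) in a conductor-like polarizable continuum model of acetonitrile wherever nothing else is named, with each barrier counted from the separated molecules; the geometries were optimised in that medium too. This step carries a barrier of 7.3 kcal/mol in electronic energy above the separated molecules at ωB97M-V/def2-TZVP//B3LYP-D3(BJ)/ma-def2-SVP (with p functions on hydrogen) in a conductor-like polarizable continuum model of acetonitrile. For the height of this climb, the blind forecast of 9.0 kcal/mol for the barrier in electronic energy above the separated molecules at ωB97M-V/def2-TZVP//B3LYP-D3(BJ)/ma-def2-SVP (with p functions on hydrogen) in a conductor-like polarizable continuum model of acetonitrile came out 1.7 kcal/mol too high, which counts as a hit.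

That figure is one of several for the same saddle point, and each kind of energy has its own. The zero-point correction brings a barrier of 7.4 kcal/mol in electronic energy with zero-point energy above the separated molecules at ωB97M-V/def2-TZVP//B3LYP-D3(BJ)/ma-def2-SVP (with p functions on hydrogen) in a conductor-like polarizable continuum model of acetonitrile. The enthalpy of activation is the heat that must be taken up at constant pressure to carry the reactants to the transition state. For this step the calculation arrives at a barrier of 8.0 kcal/mol in enthalpy above the separated molecules at ωB97M-V/def2-TZVP//B3LYP-D3(BJ)/ma-def2-SVP (with p functions on hydrogen) in a conductor-like polarizable continuum model of acetonitrile. Free energy opens with a barrier of 17.1 kcal/mol in free energy (harmonic, 1 atm) above the separated molecules at ωB97M-V/def2-TZVP//B3LYP-D3(BJ)/ma-def2-SVP (with p functions on hydrogen) in a conductor-like polarizable continuum model of acetonitrile. The treatment of low modes then gives a barrier of 19.1 kcal/mol in free energy (low modes after Grimme, 1 atm) above the separated molecules at ωB97M-V/def2-TZVP//B3LYP-D3(BJ)/ma-def2-SVP (with p functions on hydrogen) in a conductor-like polarizable continuum model of acetonitrile. A change of standard state yields a barrier of 15.2 kcal/mol in free energy (harmonic, 1 M) above the separated molecules at ωB97M-V/def2-TZVP//B3LYP-D3(BJ)/ma-def2-SVP (with p functions on hydrogen) in a conductor-like polarizable continuum model of acetonitrile. Applied to the low-mode treatment, it yields a barrier of 17.2 kcal/mol in free energy (low modes after Grimme, 1 M) above the separated molecules at ωB97M-V/def2-TZVP//B3LYP-D3(BJ)/ma-def2-SVP (with p functions on hydrogen) in a conductor-like polarizable continuum model of acetonitrile.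

Every one of these barriers starts from the separated molecules. The other starting point is the complex that the two partners form. From there the computed climb is a barrier of 10.8 kcal/mol in electronic energy above the complex of the two partners at ωB97M-V/def2-TZVP//B3LYP-D3(BJ)/ma-def2-SVP (with p functions on hydrogen) in a conductor-like polarizable continuum model of acetonitrile. The same zero, taken in free energy, gives a barrier of 10.0 kcal/mol in free energy (low modes after Grimme, 1 atm) above the complex of the two partners at ωB97M-V/def2-TZVP//B3LYP-D3(BJ)/ma-def2-SVP (with p functions on hydrogen) in a conductor-like polarizable continuum model of acetonitrile. Counted from the complex of the two partners the barrier in electronic energy at B3LYP-D3(BJ)/ma-def2-SVP (with p functions on hydrogen) in a conductor-like polarizable continuum model of acetonitrile is 4.5 kcal/mol higher than counted from the separated molecules. One caution: in a basis of this size each partner borrows the other's basis functions once the two are close, which lowers the complex and the transition state by a few kcal/mol against the separated molecules (basis-set superposition).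

Where does the step lead? The two sides show a reaction energy of -3.3 kcal/mol in electronic energy between the separate, relaxed molecules of the two sides at ωB97M-V/def2-TZVP//B3LYP-D3(BJ)/ma-def2-SVP (with p functions on hydrogen) in a conductor-like polarizable continuum model of acetonitrile. The blind forecast of -6.0 kcal/mol for the reaction energy in electronic energy between the separate, relaxed molecules of the two sides at ωB97M-V/def2-TZVP//B3LYP-D3(BJ)/ma-def2-SVP (with p functions on hydrogen) in a conductor-like polarizable continuum model of acetonitrile came out 2.7 kcal/mol too low. The path has a reaction energy of -6.3 kcal/mol in electronic energy between the minima at the two ends of the path at ωB97M-V/def2-TZVP//B3LYP-D3(BJ)/ma-def2-SVP (with p functions on hydrogen) in a conductor-like polarizable continuum model of acetonitrile. Its geometry level gives a reaction energy of -6.3 kcal/mol in electronic energy between the minima at the two ends of the path at B3LYP-D3(BJ)/ma-def2-SVP (with p functions on hydrogen) in a conductor-like polarizable continuum model of acetonitrile.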